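On the ring `C[C:7]1=[C:9](OC(C)(C)C)[CH2:8][S:2](=O)(=O)[CH2:1]1`, the sulfur S2 carries two oxygens and sits between two methylene carbons, C1 and C8. Neither methylene carries a substituent. Next to them are the two carbons of the ring double bond: C7, bonded to C1, holds a methyl group, and C9, bonded to C8, holds a tert-butoxy group through its oxygen. The ring has five atoms: C1, S2, C8, C9 and C7.

Now draw the change. C8-S2 and C1-S2 break, and the sulfur leaves with both its oxygens as sulfur dioxide, `O=S=O`. C8-C9 and C7-C1 each rise to a double bond, while C9-C7 drops to a single bond. What remains is the open diene `C=C(C)C(=C)OC(C)(C)C`, with the methyl and tert-butoxy groups on its two inner carbons.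

The forecaster pictured a single pericyclic extrusion in which the two carbon-sulfur bonds would break at once. The forecaster reasoned that the methyl and tert-butoxy groups would push electron density into the forming diene. It expected those groups to lower the barrier somewhat relative to a ring without them. The forecaster thought the effect would be limited with neither group on a carbon losing sulfur. On the energy balance, the forecaster argued that breaking two carbon-sulfur bonds to gain one extra pi bond would leave the products above the reactant in bare electronic energy.

How high is the climb, and where do the products end up? The level is ωB97M-V/def2-TZVP//B3LYP-D3(BJ)/def2-SVP in the gas phase and the energies are given in electronic energy, unless something else is named; a barrier is counted from the reactant at its lowest located minimum. For the loss of sulfur dioxide from this ring, the calculation gives a barrier of 33.5 kcal/mol in electronic energy above the reactant at its lowest located minimum at ωB97M-V/def2-TZVP//B3LYP-D3(BJ)/def2-SVP in the gas phase. The blind forecast of 34.0 kcal/mol for the barrier in electronic energy above the reactant at its lowest located minimum at ωB97M-V/def2-TZVP//B3LYP-D3(BJ)/def2-SVP in the gas phase lies 0.5 kcal/mol over the calculated value and counts as a hit. On the product side, the computed result is a reaction energy of 19.0 kcal/mol in electronic energy between the separate, relaxed molecules of the two sides at ωB97M-V/def2-TZVP//B3LYP-D3(BJ)/def2-SVP in the gas phase. For the two sides of the reaction, the blind forecast of 12.0 kcal/mol for the reaction energy in electronic energy between the separate, relaxed molecules of the two sides at ωB97M-V/def2-TZVP//B3LYP-D3(BJ)/def2-SVP in the gas phase lies 7.0 kcal/mol under the calculated value.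

A barrier for this one saddle point can be quoted in several kinds of energy, and I like to know which one I am reading. Zero-point energy comes in first, with a barrier of 31.8 kcal/mol in electronic energy with zero-point energy above the reactant at its lowest located minimum at ωB97M-V/def2-TZVP//B3LYP-D3(BJ)/def2-SVP in the gas phase. Enthalpy is the next kind, with a barrier of 32.1 kcal/mol in enthalpy above the reactant at its lowest located minimum at ωB97M-V/def2-TZVP//B3LYP-D3(BJ)/def2-SVP in the gas phase. Free energy with harmonic vibrations gives a barrier of 31.0 kcal/mol in free energy (harmonic, 1 atm) above the reactant at its lowest located minimum at ωB97M-V/def2-TZVP//B3LYP-D3(BJ)/def2-SVP in the gas phase. Treating the low modes after Grimme gives a barrier of 31.2 kcal/mol in free energy (low modes after Grimme, 1 atm) above the reactant at its lowest located minimum at ωB97M-V/def2-TZVP//B3LYP-D3(BJ)/def2-SVP in the gas phase. For dissolved species, the standard state of a free energy is unit molar concentration, where the figures so far start from unit pressure of gas. The harmonic free energy at that standard state comes to a barrier of 31.0 kcal/mol in free energy (harmonic, 1 M) above the reactant at its lowest located minimum at ωB97M-V/def2-TZVP//B3LYP-D3(BJ)/def2-SVP in the gas phase. With the low modes after Grimme, the same standard state brings a barrier of 31.2 kcal/mol in free energy (low modes after Grimme, 1 M) above the reactant at its lowest located minimum at ωB97M-V/def2-TZVP//B3LYP-D3(BJ)/def2-SVP in the gas phase.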